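Let us start with what stands on the board. The diene `COC/[CH:5]=[CH:9]/[CH:4]=[CH:8]/C` carries a methyl group on C8 and a methoxymethyl group on C5, and C4 and C9 are its two inner carbons. The aldehyde `FC(F)[CH:3]=[O:6]` carries a difluoromethyl group on its carbonyl carbon C3, and O6 is the other end of that double bond. Each diene terminus can take either end of the aldehyde, which gives us a fork.

We draw path 2 as `COC/[CH:5]=[CH:9]/[CH:4]=[CH:8]/C.FC(F)[CH:3]=[O:6]>>COC[C@@H:5]1[CH:9]=[CH:4][C@H:8](C)[C@@H:3](C(F)F)[O:6]1`. Here C8-C3 forms and C5-O6 forms, and the transition state is exo with respect to the difluoromethyl group. Path 1 makes the same two bonds, gives `COC[C@H]1C=C[C@@H](C)[C@@H](C(F)F)O1` and is endo. Path 3 swaps the ends, as `COC/[CH:5]=[CH:9]/[CH:4]=[CH:8]/C.FC(F)[CH:3]=[O:6]>>COC[C@@H:5]1[CH:9]=[CH:4][C@H:8](C)[O:6][C@@H:3]1C(F)F` shows us. Here C5-C3 forms and C8-O6 forms, and the shape is endo. Path 4 makes those same two bonds, gives `COC[C@H:5]1[CH:9]=[CH:4][C@@H:8](C)[O:6][C@@H:3]1C(F)F` and is exo. On all four paths C3-O6, C5-C9 and C4-C8 drop to single bonds, C4-C9 rises to a double bond, and the reacting atoms form a ring of six atoms at the transition state.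

The forecaster reasoned that C3 would be the electrophilic end of the aldehyde and that the carbon-carbon bond would form ahead of the carbon-oxygen bond. Positive charge should then build up at the diene terminus bound for oxygen, and that terminus should be the one best able to carry it. The forecaster judged that a methyl group would be a cleaner donor than a methoxymethyl group, whose oxygen would withdraw through the intervening carbon. It reasoned that O6 should then prefer C8 and that C3 should prefer C5. Paths 3 and 4 would have that connectivity, and paths 1 and 2 should lie above them. The forecaster argued that an endo difluoromethyl group would mainly bring a penalty, and that exo should be slightly lower in each pair. That would put path 4 at the bottom, then path 3, then path 2, with path 1 at the top.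

The setting, unless another is named: electronic energy, ωB97M-V/def2-TZVP//B3LYP-D3(BJ)/def2-SVP, the gas phase, with a barrier measured from the separated molecules. The blind forecast that the barriers would rise in the order path 4, path 3, path 2 and path 1 does not hold: in rising order of the barrier in electronic energy above the separated molecules at ωB97M-V/def2-TZVP//B3LYP-D3(BJ)/def2-SVP in the gas phase: path 1, 15.6 kcal/mol, and path 3, 16.0 kcal/mol, about the same; path 4, 17.1 kcal/mol; path 2, 19.4 kcal/mol.

We put path 1 and path 3 side by side on the board: the barrier in electronic energy above the separated molecules at ωB97M-V/def2-TZVP//B3LYP-D3(BJ)/def2-SVP in the gas phase of path 3 and that of path 1 lie 0.4 kcal/mol apart, which counts as about the same. Path 1 and path 3 lie too close to name a winner. Now we add path 4: the barrier in electronic energy above the separated molecules at ωB97M-V/def2-TZVP//B3LYP-D3(BJ)/def2-SVP in the gas phase of path 4 lies 1.5 kcal/mol above that of path 1. We write path 2 beside them: the barrier in electronic energy above the separated molecules at ωB97M-V/def2-TZVP//B3LYP-D3(BJ)/def2-SVP in the gas phase of path 1 lies 3.8 kcal/mol below that of path 2.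

Now the saddle points themselves, and a word on our terms: the charges are IAO charges and the bond orders are of Wiberg's kind, in the IAO basis, at B3LYP-D3(BJ)/def2-SVP. The transition state is early in all four paths. The two forming bonds have made 38% of their change in bond order on average at the transition state of path 2, and the two forming bonds have made 40% of their change in bond order on average at the transition state of path 3. The two forming bonds have made 39% of their change in bond order on average at the transition state of path 1, and the two forming bonds have made 39% of their change in bond order on average at the transition state of path 4. We also write down a synchronicity of 0.85 at the transition state of path 2 and a synchronicity of 0.80 at the transition state of path 3. Beneath them go a synchronicity of 0.78 at the transition state of path 1 and a synchronicity of 0.84 at the transition state of path 4. What can we say of the two new bonds on the endo paths? At the transition state of path 1, C5-O6 is less advanced than C8-C3, and at the transition state of path 3, C8-O6 is less advanced than C5-C3.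

Then the product side of each path: in rising order of the reaction energy in electronic energy between the separate, relaxed molecules of the two sides at ωB97M-V/def2-TZVP//B3LYP-D3(BJ)/def2-SVP in the gas phase: path 4, -34.6 kcal/mol, and path 3, -34.4 kcal/mol, and path 1, -34.2 kcal/mol, about the same; path 2, -32.8 kcal/mol.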